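`CC(=O)[N-:8]/[N+:4](C)=[N:5]/C.O=[N+]([O-])[CH:6]=[CH2:7]>>CC(=O)[N:8]1[N:4](C)[N:5](C)[C@@H:6]([N+](=O)[O-])[CH2:7]1`

`C/[N:5]=[N+:4](\C)[N-:8]C(=O)C(F)(F)F.O=[N+]([O-])[CH:6]=[CH2:7]>>C[N:5]1[N:4](C)[N:8](C(=O)C(F)(F)F)[CH2:7][C@@H:6]1[N+](=O)[O-]`

The two reactions shown share their class: either one, taken from left to right as drawn, is a 1,3-dipolar cycloaddition of an azimine to an alkene.

Both the acetyl member and the trifluoroacetyl member start from the same alkene, with a nitro group on C6 and a methylene end at C7, and from an azimine built on the same chain of three nitrogens, N5-N4-N8. In each azimine, N5 and N4 carry one methyl group apiece and are joined by a double bond, N4 bears a positive formal charge, and N8 bears a negative one. The left-hand side of each reaction is these two separate molecules. The right-hand side is one molecule, a saturated ring of five atoms: three nitrogens and two carbons.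

Two bonds are new on the right-hand side in both members: N5-C6 forms and N8-C7 forms. These tie the two ends of the nitrogen chain to the two alkene carbons, so the ring closes. N5-N4 drops to a single bond, and C6-C7 drops to a single bond. The formal charges on N4 and N8 are gone.

The one group that is changed is the one on N8: an acetyl group in the acetyl member, a trifluoroacetyl group in the trifluoroacetyl member. Its carbonyl carbon is bonded directly to N8 on both sides of each reaction, so the group sits on an atom that forms a new bond. The three fluorines replace the three hydrogens of the acetyl methyl, on a carbon two bonds from N8.

Two reaction energies within 1.0 kcal/mol of each other are too close to call; otherwise the more negative one is named as the lower; both reaction energies are defined alike: the difference between the separate, relaxed molecules of the two sides, with the left-hand side subtracted; reactants and products keep the structures optimised at B3LYP-D3(BJ)/def2-SVP, where their harmonic frequencies are computed as well; only the kind of energy changes; level and medium stay B3LYP-D3(BJ)/def2-SVP and the gas phase; the zero-point-corrected energy of a molecule is its electronic energy together with what its harmonic vibrations hold at absolute zero.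

In electronic energy the reaction energy of the acetyl member is -49.4 kcal/mol and that of the trifluoroacetyl member -45.3 kcal/mol: the acetyl member is lower in reaction energy by 4.1 kcal/mol.

For the reaction energy in the zero-point-corrected energy the calculation returns -44.9 kcal/mol for the acetyl member and -40.9 kcal/mol for the trifluoroacetyl member: a difference of 4.0 kcal/mol, and the acetyl member lies lower.

On paper, the trifluoroacetyl member's reaction forwards and the acetyl member's backwards add up to an exchange, whose energy is the trifluoroacetyl member's reaction energy less the acetyl member's.

The shifts from electronic energy to the zero-point-corrected energy are +4.5 kcal/mol (the acetyl member) and +4.4 kcal/mol (the trifluoroacetyl member); with its sign, the difference is +4.1 kcal/mol before and +4.0 kcal/mol after the change, 0.1 kcal/mol apart.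

Within the class (300 counted pairs from 222 reactions), the median sizes are 4.7 kcal/mol for the shift of a reaction energy and 0.2 kcal/mol for the change of a difference; in eight pairs out of ten the change stays at 0.4 kcal/mol or less; ranking is possible in electronic energy for 235 pairs: in the zero-point-corrected energy the ranking comes out the same in 228, opposite in none, too close to call in 7; this pair is one of the pairs counted for the class.

On a further pair from this class, no correction is applied: the difference in electronic energy is taken over in the zero-point-corrected energy, and eight times out of ten that misses by 0.4 kcal/mol or less; the ranking is kept in 228 of 235 ranked pairs; single reaction energies are shifted at least twice as much, 4.7 kcal/mol against 0.2 kcal/mol in the median; agreement between the two settings is counted; the accuracy of the harmonic treatment is a separate matter.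

Held against that rule, this pair's difference changes by 0.1 kcal/mol, within the rule's 0.4 kcal/mol; the acetyl member stays the lower member, in electronic energy and in the zero-point-corrected energy.

How often such an estimate holds was counted on some computed cases of the class; for further cases it may hold less often.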